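What has to happen in `C[CH2:6][CH:3]1C[C:4]1(N)[C:2](N)=[CH2:9]>>C/[CH:6]=[CH:3]\C/[C:4](N)=[C:2](/N)[CH3:9]`, and what barrier does the calculation give for it?

C9-H6 forms, while C6-H6 and C4-C3 break. The steps of one class all share one pattern of changing bonds between the same elements; in this step a carbon-hydrogen bond forms, a carbon-carbon bond breaks, a carbon-hydrogen bond breaks, two carbon-carbon single bonds become double bonds and a carbon-carbon double bond becomes a single bond; the members are steps that start from one molecule, taken from two public data sets and computed anew. The sorting looks at the changing bonds and at which of them share an atom, at nothing beyond in the molecule; the members hold up to 10 non-hydrogen atoms.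

The reactant is a cyclopropane: C3, C4 and an unlabelled methylene carbon make up its three-membered ring. C3 carries one hydrogen and an ethyl group. The methylene carbon of that ethyl group is C6, and H6 is one of its two hydrogens. C4 carries an amino group and an alkenyl arm that begins at C2. C2 bears a second amino group and a double bond to the terminal methylene carbon C9. At the saddle point the reacting atoms H6, C6, C3, C4, C2 and C9 form a ring of six atoms. C3-C6 rises to a double bond, C4-C2 rises to a double bond, and C9-C2 drops to a single bond. The product is an open chain with two new double bonds. C6 and C3 each hold one hydrogen, with the methyl group on C6 and the former ring methylene cis across C3-C6. C4 and C2 each hold one amino group, and C9, now bearing the former H6, is a methyl group on C2.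

Electronic energies in the gas phase, barriers from the minimum at the reactant end of the path; both levels on geometries from B3LYP-D3(BJ)/def2-SVP. This step's barrier is 41.3 kcal/mol at M06-2X/def2-TZVP and 41.7 kcal/mol at ωB97M-V/def2-TZVP: it moves by +0.4 kcal/mol. Over 50 steps of the class, computed alike, that change has a median of +1.3 kcal/mol; its middle eight tenths run from -0.1 kcal/mol to +2.0 kcal/mol: this step lies inside that span. The class's median move, +1.3 kcal/mol, is smaller than the allowance, so it is the allowance that counts; the barrier at ωB97M-V/def2-TZVP of a next step computed alike is estimated by its barrier at M06-2X/def2-TZVP with the class's median added, give or take 1.4 kcal/mol: eight of ten or more of the counted steps lay inside. This step's own barriers, 41.3 kcal/mol at M06-2X/def2-TZVP and 41.7 kcal/mol at ωB97M-V/def2-TZVP, differ by 0.4 kcal/mol; adding the median gives 42.6 kcal/mol and leaves 0.9 kcal/mol: within the allowance; here the barrier at M06-2X/def2-TZVP taken as it is lies nearer than the sum. This step belongs to the 50 steps counted.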